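`C=CC[N+:8](=[CH2:7])[O-:1].C1CC([CH:6]=[CH2:9])C1`

C7 carries only hydrogens. It is doubly bonded to N8, which bears a formal positive charge, an allyl group and O1. O1 bears the formal negative charge. On the other partner, C6 holds a cyclobutyl group and C9 is a methylene end of the double bond. The drawn step is `C=CC[N+:8](=[CH2:7])[O-:1].C1CC([CH:6]=[CH2:9])C1>>C=CC[N:8]1[CH2:7][C@H:6](C2CCC2)[CH2:9][O:1]1`. The step drawn here, read from left to right, is a 1,3-dipolar cycloaddition of a nitrone to an alkene. I count two new bonds, C7-C6 and O1-C9. C7-N8 drops to a single bond. C6-C9 drops to a single bond. A five-membered ring of O1, N8, C7, C6 and C9 closes, with the cyclobutyl group on C6 and the allyl group on N8.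

How high is the climb? I start from what a forecaster made of these structures. The forecaster reasoned that a small dipole with only hydrogens on C7 should be among the more reactive of its family. It expected the allyl group to behave like any small alkyl group. The forecaster judged the cyclobutyl group neither strongly donating nor withdrawing. The gap between the dipole's filled orbital and the alkene's empty one should then be comfortable but undramatic. The forecaster reasoned that two pi bonds would turn into two sigma bonds. It expected a downhill step, and it thought that the weak nitrogen-oxygen bond left in the ring would temper the gain.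

Now I commit to a convention. Here the level is ωB97M-V/def2-TZVP//B3LYP-D3(BJ)/def2-SVP in the gas phase, energies are told in electronic energy and a barrier is measured from the separated molecules, save where something else is named. The calculation gives a 12.7 kcal/mol barrier at ωB97M-V/def2-TZVP//B3LYP-D3(BJ)/def2-SVP in the gas phase, in electronic energy, above the separated molecules. The blind forecast of 15.0 kcal/mol for the barrier in electronic energy above the separated molecules at ωB97M-V/def2-TZVP//B3LYP-D3(BJ)/def2-SVP in the gas phase turned out 2.3 kcal/mol too high.

That same saddle point carries other numbers, so I walk through the kinds of energy. Zero-point energy is the vibrational energy a molecule keeps even in its lowest state. With that term I reach a 14.3 kcal/mol barrier at ωB97M-V/def2-TZVP//B3LYP-D3(BJ)/def2-SVP in the gas phase, in electronic energy with zero-point energy, above the separated molecules. Enthalpy brings a 13.6 kcal/mol barrier at ωB97M-V/def2-TZVP//B3LYP-D3(BJ)/def2-SVP in the gas phase, in enthalpy, above the separated molecules. Free energy brings a 27.7 kcal/mol barrier at ωB97M-V/def2-TZVP//B3LYP-D3(BJ)/def2-SVP in the gas phase, in free energy (harmonic, 1 atm), above the separated molecules. Treating the low modes differently gives a 28.2 kcal/mol barrier at ωB97M-V/def2-TZVP//B3LYP-D3(BJ)/def2-SVP in the gas phase, in free energy (low modes after Grimme, 1 atm), above the separated molecules. The standard state is the next thing to change, and I write down a 25.8 kcal/mol barrier at ωB97M-V/def2-TZVP//B3LYP-D3(BJ)/def2-SVP in the gas phase, in free energy (harmonic, 1 M), above the separated molecules. With both changes I hold a 26.3 kcal/mol barrier at ωB97M-V/def2-TZVP//B3LYP-D3(BJ)/def2-SVP in the gas phase, in free energy (low modes after Grimme, 1 M), above the separated molecules.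

Now I keep the geometries and change the method. Level after level on the same structures (the saddle point and the minima on both sides, from B3LYP-D3(BJ)/def2-SVP), the barrier in electronic energy above the separated molecules in the gas phase reads 7.2 kcal/mol at B3LYP-D3(BJ)/def2-SVP, 8.5 kcal/mol at M06-2X/6-31G(d), 13.4 kcal/mol at M06-2X/def2-TZVP, 13.6 kcal/mol at ωB97X-D/def2-TZVP and 12.7 kcal/mol at ωB97M-V/def2-TZVP. I take the shifts one at a time. To begin, going from B3LYP-D3(BJ)/def2-SVP to M06-2X/6-31G(d)//B3LYP-D3(BJ)/def2-SVP, in electronic energy in the gas phase, raises the barrier, counted from the separated molecules, by 1.3 kcal/mol. Next, going from B3LYP-D3(BJ)/def2-SVP to M06-2X/def2-TZVP//B3LYP-D3(BJ)/def2-SVP, in electronic energy in the gas phase, raises the barrier, counted from the separated molecules, by 6.2 kcal/mol. Then going from B3LYP-D3(BJ)/def2-SVP to ωB97X-D/def2-TZVP//B3LYP-D3(BJ)/def2-SVP, in electronic energy in the gas phase, raises the barrier, counted from the separated molecules, by 6.4 kcal/mol.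

Where does the step lead? The path closes with a -25.5 kcal/mol reaction energy at B3LYP-D3(BJ)/def2-SVP in the gas phase, in electronic energy, between the minima at the two ends of the path. I land on a -30.9 kcal/mol reaction energy at ωB97M-V/def2-TZVP//B3LYP-D3(BJ)/def2-SVP in the gas phase, in electronic energy, between the minima at the two ends of the path. I also note a -34.4 kcal/mol reaction energy at ωB97M-V/def2-TZVP//B3LYP-D3(BJ)/def2-SVP in the gas phase, in electronic energy, between the separate, relaxed molecules of the two sides. The blind forecast of -33.0 kcal/mol for the reaction energy in electronic energy between the separate, relaxed molecules of the two sides at ωB97M-V/def2-TZVP//B3LYP-D3(BJ)/def2-SVP in the gas phase turned out 1.4 kcal/mol too high, which counts as a hit.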